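Student: How does the amino nitrogen of `C=C(N)/C=C\C` close onto the other end of the chain, and how high is the climb?

Start with what the drawing shows. With labels the reactant is `C=[C:8](/[CH:9]=[CH:2]\C)[NH2:5]`. C8 carries three things: the amino nitrogen N5, an unlabelled methylene end joined by a double bond, and the chain carbon C9. C9 is joined by a double bond to C2, and C2 carries a methyl group. The product is `C=[C:8]1[CH-:9][C@@H:2](C)[NH2+:5]1`. In it N5 is bonded to C2, so N5, C8, C9 and C2 make a ring of four atoms. N5 keeps both of its hydrogens and is drawn with a positive charge, C9 is drawn with a negative charge, and the methylene end stays outside the ring. As for the bonds, N5-C2 forms, and C9-C2 drops to a single bond.

What would one expect from these structures alone? A forecaster reasoned that the lone pair on nitrogen is shared with the neighbouring double bonds and would have to be pulled out of that sharing to reach C2. It argued that the tether is very short, so the angle of attack at C2 should be poor. The forecaster held that the weightiest point is the separation of charge with no surroundings to compensate it. It thought that the delocalization of the negative charge toward the methylene end would change the picture only slightly. From all this the forecaster concluded that the product should lie high above the reactant and that the barrier should be steep. It inferred that the transition state would then look like the product. The forecaster pictured bond formation and charge development going on as a single motion, and it expected no resting place on the way.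

Now walk along the path. Two conventions come in here: barriers are counted from the minimum at the reactant end of the path; unless something else is named they are given in electronic energy, in the gas phase, at B3LYP-D3(BJ)/def2-SVP. Also, by bond order is meant the Wiberg bond order in the IAO basis, by charge the IAO charge.

Look at the distance between nitrogen and the methyl-bearing carbon. The calculation gives this: 25% into the stretch of the path in which the bonds change, the electronic energy at B3LYP-D3(BJ)/def2-SVP in the gas phase stands at 49.0 kcal/mol above the minimum at the reactant end of the path; N5-C2 is 2.19 Å long (bond order 0.13).

Next, keep your eye on the same pair of atoms at the top of the profile. There the calculation finds that 73% into that stretch the energy stands at 70.3 kcal/mol; N5-C2 is 1.83 Å long (bond order 0.60).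

Where does the top lie on the way? On that question, the blind forecast that the transition state would be late holds: judged by how far the bond changes have come, the transition state is late.

Does the path pause anywhere? On its form, the forecast that the path would run in one stage holds: the path runs in one stage.

That leaves the height you asked about. The calculation gives a 70.3 kcal/mol barrier in electronic energy above the minimum at the reactant end of the path at B3LYP-D3(BJ)/def2-SVP in the gas phase. On the same geometries, the second method gives a 69.4 kcal/mol barrier in electronic energy above the minimum at the reactant end of the path at ωB97M-V/def2-TZVP//B3LYP-D3(BJ)/def2-SVP in the gas phase. As for the number put forward beforehand, the blind forecast of 56.0 kcal/mol for the barrier in electronic energy above the minimum at the reactant end of the path at B3LYP-D3(BJ)/def2-SVP in the gas phase came out 14.3 kcal/mol too low.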